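Before any energy is trusted, what do the drawn structures say? The reactant `O=[CH:9][CH:6](O)[C:5](=O)[OH:2]` is a chain of three carbons. The middle one, C6, bears a hydroxyl group and is joined on one side to the aldehyde carbon C9 and on the other to the carboxyl carbon C5. C5 carries a carbonyl oxygen and the hydroxyl oxygen O2. The products are `O=[C:5]=[CH:6]O` and `O=[CH:9][OH:2]`.

Which bonds have to change to get from one side to the other? O2 ends up on the aldehyde carbon, so C9-O2 forms. The aldehyde carbon leaves the chain, so C6-C9 breaks. O2 leaves the carboxyl carbon, so C5-O2 breaks. C6-C5 rises to a double bond, and C5 keeps its carbonyl oxygen. O2 keeps its hydrogen throughout, and C9 keeps its own. At the saddle point the reacting atoms C9, C6, C5 and O2 form a ring of four atoms.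

What has to be settled before a barrier can be quoted? A convention has to stand, and it is this: unless something else is named, an energy here is an electronic energy at B3LYP-D3(BJ)/def2-SVP in the gas phase, and a barrier is counted from the minimum at the reactant end of the path. The saddle point and the minima on both sides of it were optimised at that level, and every other level named below is a single point on those geometries.

How high is the climb, and how does the number move from one level to the next? The calculation gives the following: on the geometries optimised at B3LYP-D3(BJ)/def2-SVP, the saddle point's and those of the minima on both sides, the barrier in electronic energy above the minimum at the reactant end of the path in the gas phase comes to 61.3 kcal/mol at B3LYP-D3(BJ)/def2-SVP, 61.5 kcal/mol at B3LYP/def2-SVP, 61.5 kcal/mol at M06-2X/def2-TZVP and 60.3 kcal/mol at ωB97M-V/def2-TZVP.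

What lies at the other end of the path? For the geometry's own level the calculation gives a reaction energy of 24.1 kcal/mol in electronic energy between the minima at the two ends of the path at B3LYP-D3(BJ)/def2-SVP in the gas phase. Leaving out the dispersion term, it gives a reaction energy of 23.3 kcal/mol in electronic energy between the minima at the two ends of the path at B3LYP/def2-SVP//B3LYP-D3(BJ)/def2-SVP in the gas phase. Next in the row of levels comes a reaction energy of 27.5 kcal/mol in electronic energy between the minima at the two ends of the path at M06-2X/def2-TZVP//B3LYP-D3(BJ)/def2-SVP in the gas phase. The remaining level yields a reaction energy of 28.1 kcal/mol in electronic energy between the minima at the two ends of the path at ωB97M-V/def2-TZVP//B3LYP-D3(BJ)/def2-SVP in the gas phase.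

What does the dispersion term by itself do to the barrier? According to the calculation, at B3LYP-D3(BJ)/def2-SVP, in electronic energy, the D3(BJ) dispersion term moves the barrier, counted from the minimum at the reactant end of the path, by 0.2 kcal/mol, which counts as about the same. And what does the change to another level do, set against the level of the geometries? Here the calculation finds that, set against B3LYP-D3(BJ)/def2-SVP, M06-2X/def2-TZVP//B3LYP-D3(BJ)/def2-SVP moves the barrier, counted from the minimum at the reactant end of the path, by 0.2 kcal/mol, which counts as about the same, both in electronic energy in the gas phase.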